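The bonds at issue in `CCC[C:6]#[N+:9][CH2-:3].C[C:2](C)=[N:7]CC#N>>CCC[C:6]1=[N:9][CH2:3][N:7](CC#N)[C:2]1(C)C` are two new ones, C6-C2 and C3-N7. The drawing breaks no bond outright; C2-N7 drops to a single bond and C6-N9 to a double bond. On one side C6 carries the propyl chain, N9 bears the formal positive charge and C3 is the methylene end with the formal negative charge. On the other, C2 carries two methyl groups and N7 the cyanomethyl group. The product has a five-membered ring. The step drawn here, read from left to right, is a 1,3-dipolar cycloaddition of a nitrile ylide to an imine. How high is the saddle point between these structures? Which kind of energy gives the number, and from which starting point is it counted?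

For a start, here the level is ωB97M-V/def2-TZVP//B3LYP-D3(BJ)/def2-SVP in the gas phase, energies are told in electronic energy and a barrier is measured from the separated molecules, save where something else is named. The calculation gives the step a barrier of 3.3 kcal/mol at ωB97M-V/def2-TZVP//B3LYP-D3(BJ)/def2-SVP in the gas phase, in electronic energy, above the separated molecules. That bare electronic figure is the start of a ladder of kinds of energy. Zero-point energy is the next rung, and the step carries a barrier of 5.1 kcal/mol at ωB97M-V/def2-TZVP//B3LYP-D3(BJ)/def2-SVP in the gas phase, in electronic energy with zero-point energy, above the separated molecules. The enthalpy of activation is the difference in enthalpy between the saddle point and the starting point of the count. Enthalpy gives the step a barrier of 4.3 kcal/mol at ωB97M-V/def2-TZVP//B3LYP-D3(BJ)/def2-SVP in the gas phase, in enthalpy, above the separated molecules. Free energy is the next rung, where the saddle point stands at a barrier of 19.1 kcal/mol at ωB97M-V/def2-TZVP//B3LYP-D3(BJ)/def2-SVP in the gas phase, in free energy (harmonic, 1 atm), above the separated molecules. The treatment of low modes is the next thing to vary, and it brings a barrier of 19.4 kcal/mol at ωB97M-V/def2-TZVP//B3LYP-D3(BJ)/def2-SVP in the gas phase, in free energy (low modes after Grimme, 1 atm), above the separated molecules. The standard state remains. The harmonic treatment then comes to a barrier of 17.2 kcal/mol at ωB97M-V/def2-TZVP//B3LYP-D3(BJ)/def2-SVP in the gas phase, in free energy (harmonic, 1 M), above the separated molecules, and the treatment of low modes to a barrier of 17.5 kcal/mol at ωB97M-V/def2-TZVP//B3LYP-D3(BJ)/def2-SVP in the gas phase, in free energy (low modes after Grimme, 1 M), above the separated molecules.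

Every one of these counts starts from the separated molecules. Where else can the count start? The two molecules also form a complex, and this minimum is a starting point of its own. From this complex the step shows a barrier of 9.9 kcal/mol at ωB97M-V/def2-TZVP//B3LYP-D3(BJ)/def2-SVP in the gas phase, in electronic energy, above the complex of the two partners. The same starting point carries a barrier of 12.7 kcal/mol at ωB97M-V/def2-TZVP//B3LYP-D3(BJ)/def2-SVP in the gas phase, in free energy (low modes after Grimme, 1 M), above the complex of the two partners. The distance between the two zeros can also be read at the level of the geometries. Counted from the complex of the two partners the barrier in electronic energy at B3LYP-D3(BJ)/def2-SVP in the gas phase is 8.6 kcal/mol higher than counted from the separated molecules. Keep basis-set superposition in mind: with a double-zeta basis, partners that sit close use each other's basis functions, so the complex and the saddle point both come out a few kcal/mol too low relative to the separated molecules.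

What remains is where the step leads. The step has a -59.4 kcal/mol reaction energy at ωB97M-V/def2-TZVP//B3LYP-D3(BJ)/def2-SVP in the gas phase, in electronic energy, between the minima at the two ends of the path. The path shows a -52.2 kcal/mol reaction energy at B3LYP-D3(BJ)/def2-SVP in the gas phase, in electronic energy, between the minima at the two ends of the path.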